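Exam question: what does "the barrier" mean for the step `O=C(C(F)(F)F)[C:6](/[CH:1]=[CH:8]/COC[CH:4]=[CH2:3])=[CH2:9]>>O=C(C(F)(F)F)[C:6]1=[CH:1][C@@H:8]2COC[C@H:4]2[CH2:3][CH2:9]1`?

Two bonds have to be made, C8-C4 and C9-C3. C8-C1 drops to a single bond, C6-C9 drops to a single bond, C4-C3 drops to a single bond, and C1-C6 rises to a double bond. The trifluoroacetyl group stays on C6. The product is a six-membered carbon ring fused to a five-membered ring that holds the oxygen. The step drawn here, read from left to right, is an intramolecular Diels-Alder reaction.

Three questions follow from this. How high is the climb to the saddle point? What happens to that figure as the kind of energy changes? From where is it counted?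

For the answer, energies are given in electronic energy at ωB97M-V/def2-TZVP//B3LYP-D3(BJ)/def2-SVP in the gas phase, unless something else is named, and a barrier is counted from the reactant at its lowest located minimum. The calculation assigns this saddle point a 21.1 kcal/mol barrier in electronic energy above the reactant at its lowest located minimum at ωB97M-V/def2-TZVP//B3LYP-D3(BJ)/def2-SVP in the gas phase. With zero-point energy included, the step has a 22.3 kcal/mol barrier in electronic energy with zero-point energy above the reactant at its lowest located minimum at ωB97M-V/def2-TZVP//B3LYP-D3(BJ)/def2-SVP in the gas phase.

The enthalpy of activation is the enthalpy difference between the saddle point and the reactant from which the count starts. For this step, that quantity appears as a 20.9 kcal/mol barrier in enthalpy above the reactant at its lowest located minimum at ωB97M-V/def2-TZVP//B3LYP-D3(BJ)/def2-SVP in the gas phase.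

Free energy is the next kind, and the harmonic treatment yields a 25.6 kcal/mol barrier in free energy (harmonic, 1 atm) above the reactant at its lowest located minimum at ωB97M-V/def2-TZVP//B3LYP-D3(BJ)/def2-SVP in the gas phase. A change of standard state then brings a 25.6 kcal/mol barrier in free energy (harmonic, 1 M) above the reactant at its lowest located minimum at ωB97M-V/def2-TZVP//B3LYP-D3(BJ)/def2-SVP in the gas phase. The treatment of the low modes is the next choice, and that version comes out as a 24.4 kcal/mol barrier in free energy (low modes after Grimme, 1 atm) above the reactant at its lowest located minimum at ωB97M-V/def2-TZVP//B3LYP-D3(BJ)/def2-SVP in the gas phase. Changing the standard state once more brings the final free-energy figure, a 24.4 kcal/mol barrier in free energy (low modes after Grimme, 1 M) above the reactant at its lowest located minimum at ωB97M-V/def2-TZVP//B3LYP-D3(BJ)/def2-SVP in the gas phase.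

Now the starting point. The reactant is one molecule, so there are no separated partners and no complex to count from. The path itself leaves a minimum at its reactant end, and this minimum is a starting point of its own. Here the calculation has a 19.2 kcal/mol barrier in electronic energy above the minimum at the reactant end of the path at ωB97M-V/def2-TZVP//B3LYP-D3(BJ)/def2-SVP in the gas phase.

The step shows a reaction energy of -39.6 kcal/mol in electronic energy between the minima at the two ends of the path at B3LYP-D3(BJ)/def2-SVP in the gas phase. It has a reaction energy of -41.7 kcal/mol in electronic energy between the minima at the two ends of the path at ωB97M-V/def2-TZVP//B3LYP-D3(BJ)/def2-SVP in the gas phase.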